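The hydrogen member is `[cH:2]1[cH:7][n:6][n:4][cH:3][n:8]1.[CH2:5]=[CH2:9]>>[CH:2]1=[N:8][C@@H:3]2[N:4]=[N:6][C@H:7]1[CH2:5][CH2:9]2`, and the methyl member is `[cH:2]1[cH:7][n:6][n:4][cH:3][n:8]1.C[CH:9]=[CH2:5]>>C[C@@H:9]1[C@@H:3]2[N:4]=[N:6][C@@H:7]([CH:2]=[N:8]2)[CH2:5]1`. Each of the two reactions drawn here, read from left to right, is a Diels-Alder reaction of an azine with an alkene or allene. Both members start from the same triazine, a six-membered ring running C2, C7, N6, N4, C3, N8, with three carbons and three nitrogens. Its partner carries one carbon-carbon double bond, C5-C9: ethene in the hydrogen member, propene in the methyl member. In both, C7-C5 forms and C3-C9 forms. The alkene carbons thereby bridge C7 and C3, two ring carbons that stand opposite each other. C5-C9 drops to a single bond, N6-N4 rises to a double bond and C2-N8 rises to a double bond. The one group that changes stands on C9: a hydrogen in the hydrogen member, a methyl group in the methyl member. C9 gains a bond, so this group sits directly on a reacting atom. Each product is a bicyclic compound in which C3 and C7 are linked by three two-atom bridges: N4 and N6, N8 and C2, C9 and C5. At 1.0 kcal/mol or less a gap counts as too close to call; the barriers are given in electronic energy, in the gas phase; the geometries come from B3LYP-D3(BJ)/def2-SVP for both levels; both members' barriers are counted from the separated molecules. The barriers at B3LYP/def2-SVP are 21.9 kcal/mol for the hydrogen member and 24.6 kcal/mol for the methyl member; between the two lies a gap of 2.7 kcal/mol, the hydrogen member being the lower. At B3LYP-D3(BJ)/def2-SVP the calculation gives 14.9 kcal/mol for the hydrogen member and 16.1 kcal/mol for the methyl member; the gap is 1.2 kcal/mol, and the lower barrier is the hydrogen member's. Going from B3LYP/def2-SVP to B3LYP-D3(BJ)/def2-SVP, the barrier of the hydrogen member moves by -7.0 kcal/mol, that of the methyl member by -8.5 kcal/mol; the gap between the two, counted as the methyl member's barrier less the hydrogen member's, changes from +2.7 kcal/mol to +1.2 kcal/mol, by 1.5 kcal/mol. Taking the counted pairs of the class together, 319 pairs of 277 reactions, the same change of level moves a barrier by 10.9 kcal/mol in the median and a pair's gap by 0.9 kcal/mol, sizes without sign; eight of ten gaps move by 2.1 kcal/mol or less; of the 210 pairs with a called gap at B3LYP/def2-SVP the order is the same at B3LYP-D3(BJ)/def2-SVP for 143, the other way round for 3 and too close to call for 64; this pair is among those counted. When a further pair of the class is taken up, what the gap is at B3LYP/def2-SVP serves as the estimate at B3LYP-D3(BJ)/def2-SVP, and eight of ten stay within 2.1 kcal/mol of that; a barrier by itself moves by 10.9 kcal/mol in the median, at least twice as far as a gap (0.9 kcal/mol); the 2.1 kcal/mol comes from the spread of the gaps' moves and says nothing of the error of either level. Here the gap moves by 1.5 kcal/mol, which is within the allowance of 2.1 kcal/mol; the pair's order holds: the hydrogen member has the lower barrier at B3LYP/def2-SVP and at B3LYP-D3(BJ)/def2-SVP.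

How often such an estimate holds was counted on some computed cases of the class; for further cases it may hold less often.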